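Question: for the rearrangement `C[C:3](=[CH2:9])[O:1][CH2:2]/[CH:6]=[CH:5]/F>>C[C:3]([CH2:9][C@@H:5](F)[CH:6]=[CH2:2])=[O:1]`, follow the path from reactant to product and state where the transition state lies, how high it is, and how the two sigma bonds stand along the way.

The reacting atoms form a ring of six at the transition state, and the calculation finds it in a boat shape. Going round, the ring reads O1, C2, C6, C5, C9, C3 and back to O1. In the reactant `C[C:3](=[CH2:9])[O:1][CH2:2]/[CH:6]=[CH:5]/F` five of these six links are bonds already. O1 is joined to C3 and to C2. C3 carries a methyl group and the terminal methylene C9. C2 is a methylene group attached to C6, and C6 is doubly bonded to C5, the carbon that bears fluorine. The sixth link, between C9 and C5, is open.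

Comparing with the product `C[C:3]([CH2:9][C@@H:5](F)[CH:6]=[CH2:2])=[O:1]` gives the list of changes. C9-C5 forms. O1-C2 breaks. C3-O1 rises to a double bond, which makes the ketone, and C2-C6 rises to a double bond, which makes the new vinyl group. C9-C3 drops to a single bond, and C6-C5 drops to a single bond. C5 ends with four different neighbours and is a stereocentre in the product.

Three things are open. Does the path pass through an intermediate? Where in the stretch of bond change does the saddle point sit? And at that saddle point, which of the two sigma bonds has come further?

Two conventions are needed. For every statement on bonding, bond orders are Wiberg bond orders in the IAO basis. For every height, energies are given in electronic energy at B3LYP-D3(BJ)/def2-SVP in the gas phase, unless something else is named, and a barrier is counted from the minimum at the reactant end of the path.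

The walk starts at the reactant end, and the things to look at are the gap between the two carbon termini and the ether bond at the allylic carbon: at 4% of the stretch of the path in which the bonds change the electronic energy at B3LYP-D3(BJ)/def2-SVP in the gas phase is 16.0 kcal/mol above the minimum at the reactant end of the path, with C9-C5 at 2.68 Å (bond order 0.04), O1-C2 at 1.50 Å (0.86).

On the overall form of the profile, the path runs in one stage. As for the top, the transition state lies at 41% of the stretch of the path in which the bonds change. Judged by how far the bond changes have come, the transition state is central. For the comparison of the two sigma bonds there, at the transition state, C9-C5 is less advanced than O1-C2. Each bond also has its own midpoint on the path: O1-C2 reaches half of its change at 36% of the stretch of the path in which the bonds change, and C9-C5 reaches half of its change at 55% of that stretch.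

How high is the top? The path's own saddle point corresponds to a barrier in electronic energy above the minimum at the reactant end of the path at B3LYP-D3(BJ)/def2-SVP in the gas phase that comes to 29.0 kcal/mol. A single-point energy on the same geometries yields a barrier in electronic energy above the minimum at the reactant end of the path at ωB97M-V/def2-TZVP//B3LYP-D3(BJ)/def2-SVP in the gas phase that comes to 34.5 kcal/mol.

What remains is the product side of the saddle point. The same two distances are the ones to read again, now asking what is left of the link between oxygen and the former allylic methylene and how close the methylene carbon of the former enol ether stands to the fluorine-bearing carbon: at 73% of the stretch of the path in which the bonds change the electronic energy at B3LYP-D3(BJ)/def2-SVP in the gas phase is 16.2 kcal/mol above the minimum at the reactant end of the path, with C9-C5 at 1.99 Å (bond order 0.72), O1-C2 at 2.27 Å (0.09).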